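`CC(=O)C1(C(C)=O)CC[C:9](=[O+:4][O-:3])CC1`

A: Two bonds carry this step, C9-O3 and C9-O4, and the drawing shows both: `CC(=O)C1(C(C)=O)CC[C:9](=[O+:4][O-:3])CC1>>CC(=O)C1(C(C)=O)CC[C:9]2(CC1)[O:4][O:3]2`. C9-O3 forms, and C9-O4 drops to a single bond. The oxygen-oxygen bond is drawn single on both sides.

A: The step drawn here, read from left to right, is a closure of a carbonyl oxide to a dioxirane.

B: What sits on and around the reacting atoms?

A: The carbon skeleton is a six-membered ring. C9 is the ring atom that carries the oxygen chain, and its two ring neighbours are methylene groups. Straight across the ring stands a quaternary carbon with two acetyl groups, drawn alike on both sides of the arrow. In the reactant, O4 bears the formal positive charge and O3 the formal negative one. The product holds a three-membered ring of one carbon and two oxygens, and that carbon also belongs to the six-membered ring.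

B: That leaves the open questions. How long is the new bond at the saddle point, and how does that length compare with the finished ring?

A: The optimised structure has a C9-O3 distance of 2.04 Å at the transition state, set against a C9-O3 distance of 1.40 Å at the product end of the path.

B: Is that structure a true saddle point?

A: It has a single imaginary frequency of 431i cm-1.

B: And the bonding there? How far has each of the two bonds moved?

A: For this, the bond orders are of Wiberg's kind, in the IAO basis and the charges are IAO charges, at B3LYP-D3(BJ)/def2-SVP. The saddle point has a bond order of 0.33 for C9-O3 at the transition state and a bond order of 1.37 for C9-O4. C9-O3 has made 4% of its change in bond order. The saddle point is early.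

B: Do the changes come in one sweep along the path, or in separate parts?

A: Along the path the bonds change in one stage.

B: O3 carries the formal negative charge and C9 is its target. What happens to the charge on each atom on the way to the saddle point?

A: For O3, the calculation has -0.46 e on O3 at the reactant end of the path and then -0.45 e on O3 at the transition state. For C9, it has 0.29 e on C9 at the reactant end of the path and then 0.43 e on C9 at the transition state.

B: Now the energies. What is their basis?

A: Here, unless something else is named, an energy here is an electronic energy at ωB97M-V/def2-TZVP on geometries from B3LYP-D3(BJ)/def2-SVP in the gas phase and a barrier is counted from the minimum at the reactant end of the path.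

B: How high is the climb to close the ring?

A: The closure has a barrier that comes to 22.8 kcal/mol above the minimum at the reactant end of the path, in electronic energy at ωB97M-V/def2-TZVP//B3LYP-D3(BJ)/def2-SVP in the gas phase.

B: And where does the step end?

A: The finished ring comes with a -20.7 kcal/mol reaction energy between the minima at the two ends of the path, in electronic energy at ωB97M-V/def2-TZVP//B3LYP-D3(BJ)/def2-SVP in the gas phase.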